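Both reactions join one aldehyde, `O=Cc1ccccc1Cl`, to a four-carbon diene: `C=C/C=C/OC` in the methoxy member and `C=CC=C` in the hydrogen member. The methoxy reaction is drawn as `CO/[CH:2]=[CH:5]/[CH:9]=[CH2:7].Clc1ccccc1[CH:3]=[O:1]>>CO[C@H:2]1[CH:5]=[CH:9][CH2:7][C@@H:3](c2ccccc2Cl)[O:1]1`, and the hydrogen reaction as `[CH2:7]=[CH:9][CH:5]=[CH2:2].Clc1ccccc1[CH:3]=[O:1]>>Clc1ccccc1[C@H:3]1[CH2:7][CH:9]=[CH:5][CH2:2][O:1]1`. In each, C7-C3 forms between one terminus of the diene and the carbonyl carbon, which carries the chlorinated ring, and C2-O1 forms between the other terminus and the carbonyl oxygen. In the product as drawn, C9-C5 rises to a double bond, and C7-C9, C5-C2 and C3-O1 each drop to a single bond. The six-membered ring of the product holds C2, C5, C9, C7, C3 and O1. The one change sits at C2: a methoxy group replaces a hydrogen, directly on an atom that gains a bond. C7 is a methylene end in both members.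

The forecaster reasoned that an oxygen donor at one end of a diene would push electron density through the chain toward the opposite end, here C7. It reasoned that C7 must attack the electrophilic carbonyl carbon C3, so the methoxy group should help exactly where this bond needs help. The plain diene was thought to need an even path through its two new bonds. The forecaster expected an uneven, more polar path for the methoxy member, and it thought such a path much easier. The methoxy group should also support a partial positive charge developing at C2. The forecaster concluded that the methoxy member would have the lower barrier. It guessed a definite size for that gap as well.

Unless something else is named, barriers are counted from the separated molecules and given in electronic energy, in the gas phase, at ωB97M-V/def2-TZVP//B3LYP-D3(BJ)/def2-SVP. As to direction, the blind forecast that the methoxy member would have the lower barrier holds: the barrier in electronic energy above the separated molecules at ωB97M-V/def2-TZVP//B3LYP-D3(BJ)/def2-SVP in the gas phase for the hydrogen member, 23.3 kcal/mol, is higher than that for the methoxy member, 15.8 kcal/mol. In the calculation, the barrier in electronic energy above the separated molecules at ωB97M-V/def2-TZVP//B3LYP-D3(BJ)/def2-SVP in the gas phase of the methoxy member lies 7.5 kcal/mol below that of the hydrogen member. The blind forecast of 6.0 kcal/mol for the gap by which the methoxy member would lie below the other, both barriers taken in electronic energy above the separated molecules at ωB97M-V/def2-TZVP//B3LYP-D3(BJ)/def2-SVP in the gas phase, came out 1.5 kcal/mol too small, which counts as a hit.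

The shape of each transition state is endo, with the reacting atoms in a ring of six atoms. The group stands on C2. The next bond to ask about is C2-O1. By bond order is meant the Wiberg bond order in the IAO basis, at B3LYP-D3(BJ)/def2-SVP. The share of its change in bond order that C2-O1 has made at the transition state of the methoxy member, 29%, is smaller than that at the transition state of the hydrogen member, 42%. In distance, C2-O1 at the transition state of the methoxy member, 2.09 Å, is longer than that bond at the transition state of the hydrogen member, 1.96 Å.

The other new bond, C7-C3, joins the methylene end to the carbonyl carbon. C7-C3 stands at 50% of its change in bond order at the transition state of the methoxy member, and C7-C3 stands at 45% of its change in bond order at the transition state of the hydrogen member. Its distance is a further point of comparison: C7-C3 at the transition state of the methoxy member, 2.00 Å, is shorter than that bond at the transition state of the hydrogen member, 2.09 Å. Taking each member on its own, at the transition state of the methoxy member, C2-O1 is less advanced than C7-C3, and C7-C3 and C2-O1 are about equally far along at the transition state of the hydrogen member. Along the path, the transition state of the methoxy member is early, and the transition state of the hydrogen member is central.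

At the end of the step, the reaction energy in electronic energy between the separate, relaxed molecules of the two sides at ωB97M-V/def2-TZVP//B3LYP-D3(BJ)/def2-SVP in the gas phase for the hydrogen member, -26.5 kcal/mol, and that for the methoxy member, -26.1 kcal/mol, are about the same. The barrier in electronic energy above the separated molecules at B3LYP-D3(BJ)/def2-SVP in the gas phase for the hydrogen member, 18.1 kcal/mol, is higher than that for the methoxy member, 11.5 kcal/mol.

How does the barrier go with the C2-O1 distance at the transition state?

In this pair the lower barrier in electronic energy above the separated molecules at ωB97M-V/def2-TZVP//B3LYP-D3(BJ)/def2-SVP in the gas phase goes with the longer C2-O1 distance at the transition state.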